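In `COC(=O)C[C@:5]1(C)[CH2:3][O:9][C:8]1=O>>COC(=O)C[C:5](C)=[C:8]=O.[CH2:3]=[O:9]`, the bonds that have to break are C5-C3 and O9-C8.

The step drawn here, read from left to right, is a [2+2] cycloreversion of a beta-lactone to a ketene and a carbonyl compound.

What is the molecule on the left? It is `COC(=O)C[C@:5]1(C)[CH2:3][O:9][C:8]1=O`, a four-membered ring of three carbons and one oxygen. Round the ring, C5 is joined to C3, C3 to O9, O9 to C8 and C8 back to C5. C3 is a methylene, and C8 is the carbonyl carbon of the lactone, with its carbonyl oxygen outside the ring.

What sits on C5 beyond the ring bonds? It bears a methyl group and a methylene that carries a methyl ester group. C5 is also drawn as a stereocentre with a set configuration.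

What stands on the right? There are two separate molecules: the ketene `COC(=O)C[C:5](C)=[C:8]=O`, which holds C5 and C8, and formaldehyde `[CH2:3]=[O:9]`, which holds C3 and O9.

Which bonds are new on the product side? No two atoms are joined here that stood apart in the reactant. C5-C8 rises to a double bond, and C3-O9 rises to a double bond. C8 has two neighbours on this side, C5 and its oxygen, with a double bond to each. C5 carries no stereo mark here.

One set of geometries, optimised at B3LYP-D3(BJ)/def2-SVP, serves both levels; the comparison is of electronic energies in the gas phase; a reaction energy is the difference between the separate, relaxed molecules of the two sides.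

For this step the calculation gives a reaction energy of 40.6 kcal/mol at M06-2X/def2-TZVP and of 42.1 kcal/mol at ωB97M-V/def2-TZVP; that is a shift of +1.5 kcal/mol.

For this class (167 counted steps), the median shift is +1.6 kcal/mol, with eight of ten between +1.0 kcal/mol and +2.1 kcal/mol; this step is among those counted and lies inside that span.

With a further step of this class in hand, the reaction energy at ωB97M-V/def2-TZVP is estimated as the one at M06-2X/def2-TZVP plus 1.6 kcal/mol, give or take 0.6 kcal/mol, that span's farthest reach from its median; such a margin covers the move from one level to the other and says nothing of the error left at the second.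

Worked on this step, 40.6 kcal/mol plus 1.6 kcal/mol makes 42.2 kcal/mol; the calculation at ωB97M-V/def2-TZVP has 42.1 kcal/mol; the difference, 0.1 kcal/mol, is inside the margin.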